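Start at the reactant end of the path, with every bond still as drawn on the left of this scheme: `C[C:5]1=[C:4](c2ccco2)[CH2:2][C:8](=O)[O:6][CH2:9]1>>C[C:5]([C:4](c1ccco1)=[CH2:2])=[CH2:9].O=[C:8]=[O:6]`. The step drawn here, read from left to right, is a retro-hetero-Diels-Alder loss of carbon dioxide from a 3,6-dihydro-2-pyranone to a diene.

On the left stands one molecule, a six-membered ring with a single oxygen in it. Walking round the ring from that oxygen, the atoms run O6, C8, C2, C4, C5, C9, and back to O6. C8 is the carbonyl carbon of a ring ester: it is bonded to O6, to C2 and to a carbonyl oxygen outside the ring. C2 is a methylene group between C8 and C4. C4 and C5 share the one carbon-carbon double bond of the ring. C9 is another methylene group, bonded to C5 and to O6.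

The substituents stand on the two alkene carbons. C4 carries a furan ring, joined through the furan carbon next to the furan oxygen. C5 carries a methyl group. That puts the furan ring one atom away from C2 and the methyl group one atom away from C9. Neither C2 nor C9 bears anything beyond its two hydrogens, and O6 bears no substituent at all. The furan ring and the methyl group hold no labelled atom, and they are drawn unchanged on the right.

On the right stand two separate molecules, the open-chain diene and carbon dioxide. Two bonds break, C2-C8 and C9-O6, and no bond forms between atoms that were apart. No bond to hydrogen changes. C2-C4 rises to a double bond. C5-C9 rises to a double bond. C4-C5 drops to a single bond. O6-C8 rises to a double bond, and C8 leaves the ring with O6 and its carbonyl oxygen as carbon dioxide. The chain C2, C4, C5, C9 stays intact and becomes the backbone of the diene, with methylene ends at C2 and C9, the furan ring on C4 and the methyl group on C5.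

The path from the saddle point runs down to the ring ester at one end and to the two separate molecules at the other.

A bond's progress is the share made of its change in Wiberg bond order from end to end of the path; the energies, electronic, in the gas phase, at B3LYP-D3(BJ)/def2-SVP, count from the minimum at the reactant end of the path. 38.0 kcal/mol is the barrier, +1.7 kcal/mol the reaction energy. The saddle point in numbers: C2-C8 1.69 Å (bond order 0.70) and C9-O6 2.29 Å (bond order 0.23). At the saddle point the two breaking bonds have come 51% of their way on the mean; its class, 409 steps computed alike, has a median of 53%, with eight of ten from 50% to 56%: this step lies at the lower edge of that span, within a point of its end. These steps split at their median reaction energy, -0.4 kcal/mol: the half with the lower reaction energies has its saddle points at a median of 53%, the other half at 54%: within a point of each other: in this class the two halves do not part; this step is of the half with the higher reaction energies. Beside two other classes computed alike, from the most downhill on, each with its median reaction energy and the median of how far the bonds have come at its saddle points: a 1,3-dipolar cycloaddition of an azomethine imine to an alkyne, 57 steps: -58.7 kcal/mol, 24%; a loss of carbon dioxide from a beta-lactone ([2+2] cycloreversion to an alkene), 142 steps: -14.7 kcal/mol, 59%; this step's class, 409 steps: -0.4 kcal/mol, 53%. Over the steps of this step's class the bond in C2-C8's place is the further along at the saddle point in 0 of every 100, the one in C9-O6's place in 100; in 0 the two are level or no call can be made; in this step C9-O6 is the further along. Eight of ten or more of the steps of this step's class keep within 3 points of its median; allow for as much on a next step of the class.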